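`c1ccc([C@@H:6]2[CH:7]=[CH:2][CH2:1][N:9]=[N:3]2)nc1`

Note for later, on what "the barrier" of this ring opening means. Bonds: C6-N3 and C1-N9 both break, and no bond forms between atoms that were apart. The reactant is `[CH:2]1=[CH:7][C@@H:6](c2ccccn2)[N:3]=[N:9][CH2:1]1`, a six-membered ring with a pyridyl group on one carbon. C6-C7 and C2-C1 each rise to a double bond, and C7-C2 drops to a single bond. N9-N3 ends as the triple bond of `N#N`, and the open chain left behind is `C=C/C=C\c1ccccn1`.

So there is one saddle point between the ring and the two products. How high is it? And how many numbers can honestly be quoted for that one height?

Convention for everything below: energies are given in electronic energy at ωB97M-V/def2-TZVP//B3LYP-D3(BJ)/def2-SVP in the gas phase, unless something else is named, and a barrier is counted from the reactant at its lowest located minimum. On that footing the ring opening has a barrier in electronic energy above the reactant at its lowest located minimum at ωB97M-V/def2-TZVP//B3LYP-D3(BJ)/def2-SVP in the gas phase that comes to 15.9 kcal/mol.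

Now the kinds of energy, one at a time. Zero-point energy comes in next, and the step then has a barrier in electronic energy with zero-point energy above the reactant at its lowest located minimum at ωB97M-V/def2-TZVP//B3LYP-D3(BJ)/def2-SVP in the gas phase that comes to 14.5 kcal/mol. For enthalpy the calculation has a barrier in enthalpy above the reactant at its lowest located minimum at ωB97M-V/def2-TZVP//B3LYP-D3(BJ)/def2-SVP in the gas phase that comes to 14.6 kcal/mol. Moving on to free energy, the ring opening shows a barrier in free energy (harmonic, 1 atm) above the reactant at its lowest located minimum at ωB97M-V/def2-TZVP//B3LYP-D3(BJ)/def2-SVP in the gas phase that comes to 14.7 kcal/mol. With the other standard state, the step has a barrier in free energy (harmonic, 1 M) above the reactant at its lowest located minimum at ωB97M-V/def2-TZVP//B3LYP-D3(BJ)/def2-SVP in the gas phase that comes to 14.7 kcal/mol.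

The treatment of low modes after Grimme places each vibration's entropy between that of a harmonic oscillator and that of a free rotor, the softer the vibration, the closer to the rotor, while zero-point energy and enthalpy stay harmonic. With that treatment the step has a barrier in free energy (low modes after Grimme, 1 atm) above the reactant at its lowest located minimum at ωB97M-V/def2-TZVP//B3LYP-D3(BJ)/def2-SVP in the gas phase that comes to 14.5 kcal/mol. Changing the standard state once again gives a barrier in free energy (low modes after Grimme, 1 M) above the reactant at its lowest located minimum at ωB97M-V/def2-TZVP//B3LYP-D3(BJ)/def2-SVP in the gas phase that comes to 14.5 kcal/mol. Seen from the level of the geometry itself, going from electronic energy to free energy (low modes after Grimme, 1 M) at B3LYP-D3(BJ)/def2-SVP in the gas phase lowers the barrier, counted from the reactant at its lowest located minimum, by 1.4 kcal/mol.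

Next, the same structures under other levels of theory. Keeping the structures of the saddle point and of the minima on both sides as B3LYP-D3(BJ)/def2-SVP gave them, the barrier in electronic energy above the reactant at its lowest located minimum in the gas phase is 9.3 kcal/mol at B3LYP-D3(BJ)/def2-SVP, 9.9 kcal/mol at B3LYP/6-31G(d), 8.5 kcal/mol at B3LYP-D3(BJ)/6-31G(d), 14.4 kcal/mol at M06-2X/def2-TZVP and 15.9 kcal/mol at ωB97M-V/def2-TZVP. Each can be set against the geometry's own level. For the first of the small-basis pair, going from B3LYP-D3(BJ)/def2-SVP to B3LYP/6-31G(d)//B3LYP-D3(BJ)/def2-SVP, in electronic energy in the gas phase, moves the barrier, counted from the reactant at its lowest located minimum, by 0.6 kcal/mol, which counts as about the same (this shift includes the effect of dropping the dispersion correction). For the second, going from B3LYP-D3(BJ)/def2-SVP to B3LYP-D3(BJ)/6-31G(d)//B3LYP-D3(BJ)/def2-SVP, in electronic energy in the gas phase, moves the barrier, counted from the reactant at its lowest located minimum, by 0.7 kcal/mol, which counts as about the same. Then the triple-zeta case: going from B3LYP-D3(BJ)/def2-SVP to M06-2X/def2-TZVP//B3LYP-D3(BJ)/def2-SVP, in electronic energy in the gas phase, raises the barrier, counted from the reactant at its lowest located minimum, by 5.2 kcal/mol.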